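Two bonds have to be made in `C/[CH:8]=[CH:9]/[CH:6]=[CH2:1].CCC/[CH:3]=[N:4]/C>>CCC[C@@H:3]1[CH2:1][CH:6]=[CH:9][C@H:8](C)[N:4]1C`: C1-C3 and C8-N4. C3-N4 drops to a single bond, C1-C6 drops to a single bond, C9-C8 drops to a single bond, and C6-C9 rises to a double bond. In the product C3, C1, C6, C9, C8 and N4 make up a six-membered ring, with the propyl group on C3, a methyl group on C8 and another on N4. As drawn, from left to right, this step is a hetero-Diels-Alder reaction of a diene with a heterodienophile. The saddle point we are looking at is the endo one, and its reacting atoms form a ring of six.

Now, what do we mean when we say the barrier of this step? How high is it? Which kind of energy are we quoting, and from which starting point are we counting? Let us take those questions one at a time, and agree on a setting for the board. The setting, unless another is named: electronic energy, ωB97M-V/def2-TZVP//B3LYP-D3(BJ)/def2-SVP, the gas phase, with a barrier measured from the separated molecules.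

We start with the bare electronic energy, where the calculation finds a 26.2 kcal/mol barrier above the separated molecules, in electronic energy at ωB97M-V/def2-TZVP//B3LYP-D3(BJ)/def2-SVP in the gas phase. Now we walk along the kinds of energy, keeping the separated molecules as our zero. Zero-point energy comes in first, and the calculation has a 28.4 kcal/mol barrier above the separated molecules, in electronic energy with zero-point energy at ωB97M-V/def2-TZVP//B3LYP-D3(BJ)/def2-SVP in the gas phase. Enthalpy is the next rung, with a 27.3 kcal/mol barrier above the separated molecules, in enthalpy at ωB97M-V/def2-TZVP//B3LYP-D3(BJ)/def2-SVP in the gas phase. Free energy is the rung after that, and here we write down a 41.9 kcal/mol barrier above the separated molecules, in free energy (harmonic, 1 atm) at ωB97M-V/def2-TZVP//B3LYP-D3(BJ)/def2-SVP in the gas phase. Treating the low modes differently gives us another entry, a 42.4 kcal/mol barrier above the separated molecules, in free energy (low modes after Grimme, 1 atm) at ωB97M-V/def2-TZVP//B3LYP-D3(BJ)/def2-SVP in the gas phase.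

The standard state is the reference concentration of each dissolved species at which a free energy is quoted. On the concentration reference the board carries a 40.0 kcal/mol barrier above the separated molecules, in free energy (harmonic, 1 M) at ωB97M-V/def2-TZVP//B3LYP-D3(BJ)/def2-SVP in the gas phase. With the low modes treated as before, the same reference carries a 40.5 kcal/mol barrier above the separated molecules, in free energy (low modes after Grimme, 1 M) at ωB97M-V/def2-TZVP//B3LYP-D3(BJ)/def2-SVP in the gas phase.

That leaves the starting point. Where does the count begin? Two partners can be counted as separated molecules, or from the complex that they form, which is the minimum at the reactant end of the path. From that complex the calculation has a 27.8 kcal/mol barrier above the complex of the two partners, in electronic energy at ωB97M-V/def2-TZVP//B3LYP-D3(BJ)/def2-SVP in the gas phase. For free energy, the complex gives us a 33.7 kcal/mol barrier above the complex of the two partners, in free energy (harmonic, 1 atm) at ωB97M-V/def2-TZVP//B3LYP-D3(BJ)/def2-SVP in the gas phase. Next we set the two zeros side by side on the geometry level. Counted from the complex of the two partners the barrier in electronic energy at B3LYP-D3(BJ)/def2-SVP in the gas phase is 2.1 kcal/mol higher than counted from the separated molecules. The depth of the complex is no sharp number here: in a double-zeta basis close partners borrow each other's basis functions, and that lowers both the complex and the transition state by a few kcal/mol against the separated molecules.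

Where does the step lead? We find a reaction energy that comes to -24.3 kcal/mol between the minima at the two ends of the path, in electronic energy at B3LYP-D3(BJ)/def2-SVP in the gas phase. We also find a reaction energy that comes to -24.9 kcal/mol between the minima at the two ends of the path, in electronic energy at ωB97M-V/def2-TZVP//B3LYP-D3(BJ)/def2-SVP in the gas phase.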